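Notes to self on this fork, starting from the drawing. The ylide `C[C:4]#[N+:6][CH2-:7]` has a methyl group on C4, N6 in the middle with the formal positive charge, and a bare methylene end at C7 with the formal negative charge. The alkyne `C[C:2]#[C:9]c1cccc([N+](=O)[O-])c1` has a methyl group on C2 and a nitrophenyl ring on C9, with the nitro group meta to the alkyne. So each end of the ylide can meet either end of the alkyne, and two bonds form on each path.

Path 2 is `C[C:4]#[N+:6][CH2-:7].C[C:2]#[C:9]c1cccc([N+](=O)[O-])c1>>C[C:4]1=[N:6][CH2:7][C:2](C)=[C:9]1c1cccc([N+](=O)[O-])c1`. Here C4-C9 forms and C7-C2 forms. Path 1 is `C[C:4]#[N+:6][CH2-:7].C[C:2]#[C:9]c1cccc([N+](=O)[O-])c1>>C[C:4]1=[N:6][CH2:7][C:9](c2cccc([N+](=O)[O-])c2)=[C:2]1C`, where C4-C2 forms and C7-C9 forms. Each product is drawn with a five-membered ring. C2-C9 is drawn triple in the alkyne, as is C4-N6 in the ylide, and each is drawn double in both ring products. The two products differ in where the aryl ring sits: beside C4 on path 2, beside C7 on path 1.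

What would one expect from these structures alone? The forecaster reasoned that C4, and not the formally anionic C7, would carry the larger coefficient in the occupied orbital of the ylide. It reasoned that the empty orbital of the alkyne would lean toward C2, the carbon remote from the aryl ring. Joining C4 to C2 and C7 to C9 should then be the electronic match. The forecaster argued that path 2 would push the aryl ring against the methyl-bearing C4 and twist it out of conjugation. Path 1 would instead set the ring beside the unsubstituted C7. The forecaster expected that path 1 would have the lower barrier.

Conventions for the energies: barriers are counted from the separated molecules; unless something else is named they are given in electronic energy, in the gas phase, at ωB97M-V/def2-TZVP//B3LYP-D3(BJ)/def2-SVP. For the two barriers, the blind forecast that path 1 would have the lower barrier does not hold: the barrier in electronic energy above the separated molecules at ωB97M-V/def2-TZVP//B3LYP-D3(BJ)/def2-SVP in the gas phase on path 1, 8.5 kcal/mol, and that on path 2, 8.3 kcal/mol, are about the same.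

Now the saddle points themselves. Definition for later: by bond order is meant the Wiberg bond order in the IAO basis, at B3LYP-D3(BJ)/def2-SVP. Path 2 has its forming pair in C4-C9 and C7-C2. C7-C2 at the transition state of path 2, 2.44 Å, is shorter than C4-C9, 2.50 Å. In path 1 the pair is C4-C2 and C7-C9, with the aryl-bearing C9 heading for the methylene end. C4-C2 at the transition state of path 1, 2.33 Å, is shorter than C7-C9, 2.63 Å.

Back to the barriers, both counted from the same separated molecules: the barrier in electronic energy above the separated molecules at ωB97M-V/def2-TZVP//B3LYP-D3(BJ)/def2-SVP in the gas phase of path 2 and that of path 1 lie 0.2 kcal/mol apart, which counts as about the same. Path 2 and path 1 lie too close to name a winner.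

Where on the path do these saddle points sit? The transition state is early in both paths. And how do the paths compare in bond change? The two paths are about the same in the mean share of their change in bond order that the two forming bonds have made and the synchronicity, all at the transition state.

Next, the two ring products, which carry the same groups in swapped positions. For this pair, the reaction energy in electronic energy between the separate, relaxed molecules of the two sides at ωB97M-V/def2-TZVP//B3LYP-D3(BJ)/def2-SVP in the gas phase on path 1, -95.3 kcal/mol, and that on path 2, -95.1 kcal/mol, are about the same.

Last pair for these notes: the barrier in electronic energy above the separated molecules at B3LYP-D3(BJ)/def2-SVP in the gas phase on path 1, 5.0 kcal/mol, and that on path 2, 5.0 kcal/mol, are about the same.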